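In `C[N+:5](=[CH2:9])[CH2-:3]` the carbon C9 carries two hydrogens, the carbon C3 is a methylene end, and N5 between them bears a methyl group. In `C/[N+:5]([CH2-:3])=[CH:9]/[C:7](C)=O` C9 carries one hydrogen and an acetyl group, whose carbonyl carbon is C7, and the rest of the molecule stays the same. The partner in both reactions is `c1ccc([C:4]#[CH:1])nc1`, with C1 at the terminal end of the triple bond and the pyridyl ring on C4. The hydrogen member runs as `C[N+:5](=[CH2:9])[CH2-:3].c1ccc([C:4]#[CH:1])nc1>>C[N:5]1[CH2:9][CH:1]=[C:4](c2ccccn2)[CH2:3]1`. Two bonds form, C9-C1 and C3-C4. The product is a five-membered ring holding N5 and the double bond C1-C4. The one change sits directly on C9, an atom that gains a bond.

The forecaster reasoned that the carbonyl group would draw the negative charge of the reactant onto oxygen. It reasoned that the reactant would then be less nucleophilic toward the alkyne. The forecaster argued that this conjugation would be largely given up as C9 bonded to C1. The forecaster expected the hydrogen member to have the lower barrier by a gap that it put in figures.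

The level here is ωB97M-V/def2-TZVP//B3LYP-D3(BJ)/def2-SVP in the gas phase and the kind of energy electronic energy, save where another is named; a barrier is measured from the separated molecules. The blind forecast that the hydrogen member would have the lower barrier holds: the barrier in electronic energy above the separated molecules at ωB97M-V/def2-TZVP//B3LYP-D3(BJ)/def2-SVP in the gas phase for the hydrogen member, -2.4 kcal/mol, is lower than that for the acetyl member, 3.3 kcal/mol. As for the gap, the blind forecast of 6.0 kcal/mol for the gap by which the hydrogen member would lie below the other, both barriers taken in electronic energy above the separated molecules at ωB97M-V/def2-TZVP//B3LYP-D3(BJ)/def2-SVP in the gas phase, came out 0.3 kcal/mol too large, which counts as a hit. From the hydrogen member to the acetyl member, the barrier in electronic energy above the separated molecules at ωB97M-V/def2-TZVP//B3LYP-D3(BJ)/def2-SVP in the gas phase of the acetyl member lies 5.7 kcal/mol above that of the hydrogen member.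

The transition states come next. By bond order is meant the Wiberg bond order in the IAO basis, at B3LYP-D3(BJ)/def2-SVP. The transition state is early in both members. In the hydrogen member the reacting atoms form a ring of five atoms. The acetyl member has an s-cis transition state, with the oxygen of the carbonyl group on the same side of its bond to C9 as the double bond C9-N5.

The acetyl group stands on C9. The next bond to ask about is C9-C1. The share of its change in bond order that C9-C1 has made at the transition state of the hydrogen member, 18%, and that at the transition state of the acetyl member, 23%, are about the same. The other new bond joins C3 to C4. The share of its change in bond order that C3-C4 has made at the transition state of the hydrogen member, 10%, is smaller than that at the transition state of the acetyl member, 24%. Within the acetyl member, C3-C4 and C9-C1 are about equally far along at the transition state of the acetyl member. For the pair of new bonds, the mean share of their change in bond order that the two forming bonds have made at the transition state of the acetyl member, 23%, is larger than that at the transition state of the hydrogen member, 14%. How evenly do the two bonds change? The synchronicity at the transition state of the hydrogen member, 0.72, is smaller than that at the transition state of the acetyl member, 0.97. At the end of the step, the reaction energy in electronic energy between the separate, relaxed molecules of the two sides at ωB97M-V/def2-TZVP//B3LYP-D3(BJ)/def2-SVP in the gas phase for the hydrogen member, -90.7 kcal/mol, is lower than that for the acetyl member, -75.0 kcal/mol.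

Does the progress of C3-C4 at the transition state go along with the barrier here? In this pair the lower barrier in electronic energy above the separated molecules at ωB97M-V/def2-TZVP//B3LYP-D3(BJ)/def2-SVP in the gas phase goes with the smaller share of its change in bond order that C3-C4 has made at the transition state.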